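The azine `COC(=O)[c:6]1[n:1][n:4][cH:3][n:5][n:8]1` carries a methyl ester group on C6 and a hydrogen on C3, the other carbon of its ring, and the alkyne `C[C:11]#[C:9]C(F)(F)F` carries a methyl group on C11 and a trifluoromethyl group on C9. The product side is a single molecule, `COC(=O)[C@:6]12[N:1]=[N:4][C@H:3]([N:5]=[N:8]1)[C:9](C(F)(F)F)=[C:11]2C`. The step drawn here, read from left to right, is a Diels-Alder reaction of an azine with an alkyne.

The azine is a six-membered ring of two carbons and four nitrogens, and the nitrogens stand in two neighbouring pairs, N1 with N4 and N5 with N8. The alkyne is a chain of four carbons with its triple bond between C11 and C9. No atom on either side carries a formal charge. Two bonds form: C6-C11 and C3-C9. C11, with its methyl group, joins C6, with its ester group, and C9, with its trifluoromethyl group, joins C3, with its hydrogen. The four nitrogens gain no new partner. No pair of atoms bonded on the left comes apart; the old bonds that change do so in their drawn order. C6-N1, C6-N8, N4-C3 and N5-C3 drop to single bonds. N1-N4 and N8-N5 rise to double bonds. C11-C9 drops to a double bond. The product is bicyclic, with two bridgehead carbons, C6 and C3, joined by three bridges of two atoms each: N1-N4, N8-N5 and C11-C9.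

Both reaction energies are differences between the separate, relaxed molecules of the two sides, product side less reactant side; the class is one in which two molecules become one; a single level serves throughout, B3LYP-D3(BJ)/def2-SVP in the gas phase, for geometries and harmonic frequencies too. This step has an electronic reaction energy of -43.8 kcal/mol; with zero-point energy it stands at -40.9 kcal/mol: a correction of +2.9 kcal/mol. Zero-point energy is what vibrations hold even at absolute zero, and the correction is its change from the reactant side to the product side; two molecules end as one, so free motion has turned into further vibrations, and the product side holds more zero-point energy. Over all 30,156 computed steps in which two molecules become one, whatever their class, none larger than 28 non-hydrogen atoms, +4.5 kcal/mol is the median correction, and from +3.4 kcal/mol to +5.6 kcal/mol lie four in five; without a class to go by, the rule by the count of molecules gives the estimate: the electronic reaction energy plus 4.5 kcal/mol, with a margin of 1.1 kcal/mol. That count is mostly of cycloadditions, though, and a whole class of any kind can lie outside its margin. In this class by itself 182 steps are counted: a median correction of +3.5 kcal/mol, with four in five from +3.0 kcal/mol to +3.9 kcal/mol; the step told here stands under that range. For a further step of the class: add 3.5 kcal/mol to its electronic reaction energy to obtain the one with zero-point energy; margin 0.5 kcal/mol, that range's farthest reach from its median, which covers at least four in five of the counted steps; both margins are on the correction between the two kinds of energy, neither on the level's own error. On this step the rule by the count of molecules gives -39.3 kcal/mol against -40.9 kcal/mol computed: 1.6 kcal/mol apart, outside the count's margin of 1.1 kcal/mol. The class's rule on this step: -43.8 kcal/mol plus 3.5 kcal/mol gives -40.3 kcal/mol, which lies 0.6 kcal/mol from the computed -40.9 kcal/mol, outside the class's margin of 0.5 kcal/mol; here the class's rule comes nearer.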